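The bonds to be made and broken go by the atom labels in this reaction: `COc1cccc([C:3]#[CH:2])c1.C[S:1][OH:6]>>COc1cccc(/[CH:3]=[CH:2]/[S@@:1](C)=[O:6])c1`. The step drawn here, read from left to right, is a syn addition of a sulfenic acid to an alkyne over five centres, giving the vinyl sulfoxide. Two new bonds appear on the product side, C3-H6 and C2-S1, and O6-H6 is gone. Two molecules stand on the left. One is an aryl alkyne: a benzene ring with a methoxy group and, meta to it, a terminal alkyne whose inner carbon C3 is joined to the ring and whose outer carbon C2 carries a hydrogen of its own. The other is methanesulfenic acid, where S1 holds a methyl group and O6, and O6 holds H6. One molecule stands on the right, the vinyl sulfoxide. C3-C2 is drawn triple in the alkyne and double in the product. C3 holds the ring, the former H6 and C2. C2 holds S1, its own hydrogen and C3. S1 is bonded to the methyl group, to C2 and to O6, and the sulfur-oxygen bond is drawn double, where the acid has it single. The drawing gives S1 a fixed configuration and places the ring and S1 trans across C3-C2. All energies are electronic energies in the gas phase; reaction energies are differences between the separate, relaxed molecules of the two sides; the geometries come from B3LYP-D3(BJ)/def2-SVP and stay the same at both levels. At B3LYP-D3(BJ)/def2-SVP this step's reaction energy is -26.4 kcal/mol; at B3LYP-D3(BJ)/def2-TZVP it is -32.8 kcal/mol: the reaction energy shifts by -6.4 kcal/mol. Among the 289 steps counted for this class, the median shift is -5.9 kcal/mol and eight of ten fall between -6.6 kcal/mol and -4.5 kcal/mol; among those counted, this step lies inside that span. On a further step of the class, take 5.9 kcal/mol off its reaction energy at B3LYP-D3(BJ)/def2-SVP to estimate the one at B3LYP-D3(BJ)/def2-TZVP, usually to within 1.4 kcal/mol, as far as that span reaches from the median; what the margin covers is the shift's spread among the counted steps, not the error of either level. This step by the rule: -26.4 kcal/mol less 5.9 kcal/mol comes to -32.3 kcal/mol; at B3LYP-D3(BJ)/def2-TZVP the calculation gives -32.8 kcal/mol, a gap of 0.5 kcal/mol, inside the margin.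

How often such an estimate holds was counted on some computed cases of the class; for further cases it may hold less often.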